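Look at what surrounds the reacting atoms in `Cc1cc(C#N)cnc1C(=O)N(C[CH:1]=[CH2:6])c1nc([C@@]2(C)N=C(N)C(C)(C)[S@@]3(=O)=NCC[C@@H]23)c(F)c[c:8]1>>Cc1cc(C#N)cnc1C(=O)N1C[CH:1][CH2:6][c:8]2cc(F)c([C@@]3(C)N=C(N)C(C)(C)[S@@]4(=O)=NCC[C@@H]34)nc21`. C8 is the radical carbon of the fluorinated pyridine ring, and it sits next to the ring carbon that bears the amide nitrogen. That nitrogen carries the allyl group, whose methylene is bonded to C1, and C6 is the terminal methylene of the alkene. It also carries the carbonyl group of a second pyridine ring, which bears the cyano group and a methyl group.

What happens here is an attack of an aryl radical on an allyl group that makes a six-membered ring.

Which bonds change? C6-C8 forms and C6-C1 falls to a single bond, which leaves the unpaired electron on C1.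

What would you predict from the drawing alone? One would expect a very reactive aryl radical, and trading a carbon-carbon pi bond for a strong bond to an aromatic carbon should release much energy. The forecaster reasoned that the transition state should be early, with the forming bond long. The forecaster judged that the main cost would be geometric, with the short tether having to reach across to C8. It reasoned that freezing a few low-frequency motions should add an entropic cost to the free energy barrier.

Now the geometry. In the reactant you have C6-C1 at 1.32 Å at the path's reactant end. How far apart are the two bonding carbons at the transition state? The computed structure has a C6-C8 separation of 2.32 Å in the transition structure beside C6-C1 measuring 1.35 Å in the transition state. The forecast of 2.30 Å for C6-C8 is 0.02 Å shorter than the calculated value.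

How large is the barrier? OrbMol v2 (a neural network potential) supplied structures and energies. Values are gas-phase free energy (298 K, 1 atm, Grimme's treatment of low modes), counted from the starting minimum. For this closure you get a barrier that comes to 5.2 kcal/mol. The blind forecast of 8.5 kcal/mol for the barrier lies 3.3 kcal/mol over the calculated value. The barrier belongs to one starting conformer.

And what does the product look like? There you find C6-C8 measuring 1.51 Å at the product end of the path and a C6-C1 distance of 1.49 Å at the path's product end. The step as a whole comes out with a reaction energy of -38.8 kcal/mol from one end of the path to the other. The potential aims to copy ωB97M-V/def2-TZVPD.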